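I start with what is drawn. `O=[C:1]=[CH:4]Cl` is a ketene: C1 is the central carbon, doubly bonded to C4 and to its own oxygen, and C4 carries a chlorine and a hydrogen. `CC(C)(C)OC[CH:8]=[O:9]` is an aldehyde. C8 carries a hydrogen and a methylene group, and that methylene leads through an ether oxygen to a tert-butyl group. O9 is the carbonyl oxygen on C8.

Now the other side. `CC(C)(C)OC[C@H:8]1[C@@H:4](Cl)[C:1](=O)[O:9]1` has a four-membered ring made of C1, C4, C8 and O9. The chlorine is still on C4, and the ether arm is still on C8. So two bonds form. C4-C8 is one new bond, and C1-O9 is the other. C4-C1 drops to a single bond, and C8-O9 drops to a single bond.

This step has a saddle point. Its geometry and the minima on both sides were optimised at B3LYP-D3(BJ)/def2-SVP. Every other level is a single point on those geometries. I put my questions down now. How high is the barrier at the geometry's own level? What do the other two levels give for this same saddle point? How far does each of them stand from the geometry's own level?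

I need an energy now. Barriers are counted from the separated molecules; unless something else is named they are given in electronic energy, in the gas phase, at B3LYP-D3(BJ)/def2-SVP. For the geometry's own level, the calculation gives a barrier in electronic energy above the separated molecules at B3LYP-D3(BJ)/def2-SVP in the gas phase that comes to 12.9 kcal/mol. I keep the saddle point and take the next level, which brings a barrier in electronic energy above the separated molecules at PBE0-D3(BJ)/def2-SVP//B3LYP-D3(BJ)/def2-SVP in the gas phase that comes to 11.1 kcal/mol. The third level brings a barrier in electronic energy above the separated molecules at M06-2X/def2-TZVP//B3LYP-D3(BJ)/def2-SVP in the gas phase that comes to 20.4 kcal/mol.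

Next I look at the two sides of the reaction, with the same three levels in the same order. The geometry's own level has a reaction energy in electronic energy between the separate, relaxed molecules of the two sides at B3LYP-D3(BJ)/def2-SVP in the gas phase that comes to -39.8 kcal/mol. The next entry is a reaction energy in electronic energy between the separate, relaxed molecules of the two sides at PBE0-D3(BJ)/def2-SVP//B3LYP-D3(BJ)/def2-SVP in the gas phase that comes to -47.6 kcal/mol. The third is a reaction energy in electronic energy between the separate, relaxed molecules of the two sides at M06-2X/def2-TZVP//B3LYP-D3(BJ)/def2-SVP in the gas phase that comes to -38.3 kcal/mol.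

Back to the saddle point, and to my last question. I set each barrier against the geometry's own level, in the same order. In electronic energy in the gas phase, the change from B3LYP-D3(BJ)/def2-SVP to PBE0-D3(BJ)/def2-SVP//B3LYP-D3(BJ)/def2-SVP lowers the barrier, counted from the separated molecules, by 1.8 kcal/mol. For the third level, in electronic energy in the gas phase, the change from B3LYP-D3(BJ)/def2-SVP to M06-2X/def2-TZVP//B3LYP-D3(BJ)/def2-SVP raises the barrier, counted from the separated molecules, by 7.6 kcal/mol.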